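What does a forecaster have to go on before any number exists? The structures alone. They are these: `FC(F)(F)[N+:6]([BH3-:1])=[CH2:7]>>FC(F)(F)[N:6]([BH2:1])[CH3:7]`. As drawn, from left to right, this step is a hydride shift from boron to carbon in the Lewis adduct of a borane and an imine. The step starts from the Lewis adduct of the borane and the imine, and the B-N bond stays; this calculation treats that adduct alone, in the gas phase.

The forecaster thought at once of the hydride on B1 and of the electrophilic carbon C7 as the two ends of the move. What can anyone read off the drawing to test that thought? On the left, B1 carries three hydrogens, H1 among them, and a formal negative charge. N6 carries the formal positive charge, the trifluoromethyl group and a double bond to C7. On the right, the former H1 is bonded to C7, and B1 is still bonded to N6. So the B1-H1 bond breaks, the H1-C7 bond forms, and C7-N6 drops to a single bond.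

How hard should that move be? The forecaster reasoned that the trifluoromethyl group on N6 would make C7 more electrophilic and would ease the attack of the hydride. It expected a cost as well, from the cramped passage of the hydride between B1 and C7. The hydrides on boron should also be only moderately hydridic, with the anionic boron bonded to a cationic nitrogen. The forecaster concluded that these effects would balance out in a single value for the barrier.

And what should the transition state look like? The forecaster argued that the new carbon-hydrogen bond and a boron-nitrogen pi interaction would make the step clearly exothermic. From that it inferred an early transition state. The B1-H1 bond should be stretched only modestly at that point. The H1-C7 bond should still be long, and H1 should be nearer B1 than C7 in relative terms.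

Each of these claims now needs its number, and the height of the climb comes first. Any answer needs its terms: unless something else is named, an energy here is an electronic energy at ωB97M-V/def2-TZVP on geometries from B3LYP-D3(BJ)/def2-SVP in the gas phase, and a barrier is counted from the minimum at the reactant end of the path. The calculation reaches a 20.6 kcal/mol barrier in electronic energy above the minimum at the reactant end of the path at ωB97M-V/def2-TZVP//B3LYP-D3(BJ)/def2-SVP in the gas phase. The blind forecast of 18.0 kcal/mol for the barrier in electronic energy above the minimum at the reactant end of the path at ωB97M-V/def2-TZVP//B3LYP-D3(BJ)/def2-SVP in the gas phase came out 2.6 kcal/mol too low.

A sceptic asks next how the two ends of the path compare. Between them stands a -41.7 kcal/mol reaction energy in electronic energy between the minima at the two ends of the path at ωB97M-V/def2-TZVP//B3LYP-D3(BJ)/def2-SVP in the gas phase.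

Now the geometry, and here a stretch means nothing without its starting point. The optimised reactant has a B1-H1 distance of 1.22 Å at the reactant end of the path. The saddle point has a B1-H1 distance of 1.24 Å at the transition state. The forecast of 1.38 Å for B1-H1 came out 0.14 Å too long.

The carbon side needs the same care, with the end point named in advance. The product has an H1-C7 distance of 1.09 Å at the product end of the path. The saddle point has an H1-C7 distance of 2.14 Å at the transition state. The forecast of 1.50 Å for H1-C7 came out 0.64 Å too short.

Distances alone leave a question open, and a second measure has to stand beside them. For that measure, charges are IAO charges and bond orders are Wiberg bond orders in the IAO basis, at B3LYP-D3(BJ)/def2-SVP. The two bonds that carry the hydrogen show a bond order of 0.87 for B1-H1 at the transition state and a bond order of 0.06 for H1-C7. N6 has two other bonds to ask about, and at the same point the calculation assigns a bond order of 1.59 for C7-N6 and a bond order of 0.63 for B1-N6.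

Has any charge moved by then? The atom that gives up the hydrogen shows B1 with a charge of -0.35 e at the reactant end of the path, then B1 with a charge of -0.27 e at the transition state. The atom that receives it shows C7 with a charge of -0.04 e at the reactant end of the path, then C7 with a charge of 0.03 e at the transition state.

What remains is the place of the saddle point along the path, and that takes a scale of progress. B1-H1 stands at 10% of its change in bond order, and H1-C7 stands at 6% of its change in bond order. The two forming and breaking bonds have made 8% of their change in bond order on average. At the transition state, B1-H1 and H1-C7 are about equally far along, with a synchronicity of 0.72 at the transition state. The path has a single stage. The blind forecast that the transition state would be early holds: the transition state is early.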